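In `C[S:8]Cc1cccc(Cl)c1` the sulfur S8 carries a methyl group and a benzylic methylene group, and the ring behind that methylene has a chlorine meta to it. In `CC(=O)[CH2:2][Br:6]` the methylene carbon C2 carries Br6 and sits next to a carbonyl carbon, which bears a methyl group. Neither partner has a formal charge. The reaction as drawn is `C[S:8]Cc1cccc(Cl)c1.CC(=O)[CH2:2][Br:6]>>CC(=O)[CH2:2][S@+:8](C)Cc1cccc(Cl)c1.[Br-:6]`. As drawn, from left to right, this step is a bimolecular alkylation of a sulfide by an alkyl halide to a sulfonium salt. S8-C2 forms and C2-Br6 breaks in the same step. On the right S8 bears three carbon groups and a formal positive charge, and Br6 stands alone as bromide.

From the structures, S8 would be expected to attack C2 from the side opposite Br6. The forecaster pictured a single displacement with one transition state on the path. It reasoned that the two bond changes would be coupled and that neither would precede the other. The forecaster argued that charge created from two neutral partners would place the transition state near the middle of the path. The forecaster thought that the unbranched C2 would leave its backside open. The carbonyl group next to C2 was expected to lower the barrier against a simple primary alkyl bromide, and bromide was expected to be a good leaving group.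

The path can now be followed from the complex of the two partners toward the sulfonium ion. Unless something else is named, an energy here is an electronic energy at B3LYP-D3(BJ)/ma-def2-SVP (with p functions on hydrogen) in a conductor-like polarizable continuum model of acetonitrile, and a barrier is counted from the complex of the two partners; the geometries were optimised in that medium too. The bond orders are of Wiberg's kind, in the IAO basis. The atoms to watch are S8, C2 and Br6: at 23% of the stretch of the path in which the bonds change the electronic energy at B3LYP-D3(BJ)/ma-def2-SVP (with p functions on hydrogen) in a conductor-like polarizable continuum model of acetonitrile is 8.7 kcal/mol above the complex of the two partners, with S8-C2 at 2.69 Å (bond order 0.16), C2-Br6 at 2.26 Å (0.71). Turning to the profile as a whole, the blind forecast that the path would run in one stage holds: the path runs in one stage. Where does the transition state lie? The transition state comes at 48% of the stretch of the path in which the bonds change. The two bonds at C2 come next: at 50% of the stretch of the path in which the bonds change the electronic energy at B3LYP-D3(BJ)/ma-def2-SVP (with p functions on hydrogen) in a conductor-like polarizable continuum model of acetonitrile is 12.6 kcal/mol above the complex of the two partners, with S8-C2 at 2.41 Å (bond order 0.42), C2-Br6 at 2.53 Å (0.40). The blind forecast that the transition state would be central holds: the two forming and breaking bonds have made 49% of their change in bond order at the transition state, on average: by that measure (under 40% early, over 60% late) it is central; where it lies on the way, in per cent of the stretch, is another measure.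

The calculation puts the height of the climb at a 19.6 kcal/mol barrier in electronic energy above the complex of the two partners at ωB97M-V/def2-TZVP//B3LYP-D3(BJ)/ma-def2-SVP (with p functions on hydrogen) in a conductor-like polarizable continuum model of acetonitrile. On the optimised path itself the barrier is a 12.6 kcal/mol barrier in electronic energy above the complex of the two partners at B3LYP-D3(BJ)/ma-def2-SVP (with p functions on hydrogen) in a conductor-like polarizable continuum model of acetonitrile. The blind forecast of 17.0 kcal/mol for the barrier in electronic energy above the complex of the two partners at B3LYP-D3(BJ)/ma-def2-SVP (with p functions on hydrogen) in a conductor-like polarizable continuum model of acetonitrile came out 4.4 kcal/mol too high. On the sequence of S8-C2 and C2-Br6: the blind forecast that the two bonds would change together along the path is one that the bond orders lean against: they put the breaking of C2-Br6 ahead of the forming of S8-C2, though not by enough on every measure for a firm call.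

The point at 50% of the stretch of the path in which the bonds change is not the path's end: its energy stands 20.7 kcal/mol above the minimum at the product end of the path. The calculation gives a reaction energy of -8.1 kcal/mol in electronic energy between the minima at the two ends of the path at B3LYP-D3(BJ)/ma-def2-SVP (with p functions on hydrogen) in a conductor-like polarizable continuum model of acetonitrile.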